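How high is the barrier for this motion? I start from the drawing.

`c1(C(N/[N:4]=[C:1](/[C:2]([NH:8][c:5]2cc(cc(Br)c2)Br)=[O:7])[CH3:6])=O)ccc(cc1)-n1cccc1`

No bond forms or breaks: this is a rotation around the carbon-nitrogen bond in an N-aryl amide. I read that bond first. C2 is the carbonyl carbon of the amide, with O7 on it. N8 holds H8 and C5, and C5 belongs to a benzene ring with bromine atoms at both meta positions. On its other side, C2 is bonded to C1. C1 carries the methyl carbon C6 and a double bond to N4. From N4 a chain runs on through a further nitrogen to a benzoyl group, and that group ends in a pyrrole ring at its para position. I treat C2 and its neighbours as the frame and let N8 carry H8 and C5 around. H8 is on N8, N4 is on C1, and only C2 and C1 lie between those nitrogens. Both energies and geometries were produced by a neural network potential named OrbMol v2.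

The drawing leaves several things open. Which atoms swap sides of the carbonyl? How far does C2-N8 stretch on the way? Does N8 stay in one plane? What happens between H8 and N4? Do the neighbouring bonds stay still? And what does the climb cost?

I follow the atoms around the axis. C5 and H8 trade places: C5 is on the side of O7 at the start, H8 at the end. Now I put angles on that. The torsion angle O7-C2-N8-H8 is about 180° at the start, 108° in the transition state and about 5° at the end. The torsion angle O7-C2-N8-C5 goes from about 0° through -119° at the transition state to about -165°. I picture the top of the climb. At the saddle point C5 and H8 straddle the carbonyl plane and lean away from O7.

Now I read the bonds at C2. C2-N8 comes to 1.44 Å at the saddle point, against 1.36 Å at the start and 1.37 Å at the end. C2-O7 is 1.21 Å at the start, 1.20 Å at the saddle point and 1.21 Å at the end. Next I check the nitrogen. The sum of the three bond angles at N8 moves from 360° through about 340° at the saddle point to 359°. Only one of the two ways over the top was computed. I turn to the hydrogen. H8···N4 reads 2.7 Å in the transition structure, against 2.1 Å at the start and 3.7 Å at the end.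

I look beyond the axis. The group joined through C1-C2 turns as well. At the start the twist about C1-C2 (zero when flat) is about 10°, at the transition state about 15°, at the end about 35°. I look at the bromine-bearing ring as well. N8-C5 turns as well on the way.

I have the shape at all the points. Now I want the energies. Gas-phase electronic energy is meant, measured from the starting form. I read a barrier of 17.8 kcal/mol. The path was traced from a single initial conformer. Counted from the start, the final form is 7.9 kcal/mol higher. That leaves 9.9 kcal/mol for the reverse step. OrbMol v2 was trained to match ωB97M-V in def2-TZVPD.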